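Right, work through this one with me. Start at the reactant end of the path, with this molecule: `c1ccc([C:1]2=[CH:9][C@H:5]([SiH3:7])[CH:3]=[CH:6]2)cc1`. Read it atom by atom. The ring in this molecule is a five-membered carbon ring, and it carries a phenyl group and a silyl group. The phenyl group stands on C1. The silyl group, with its silicon Si7, stands on C5, and C5 also carries one hydrogen. Go round the ring from C1 and you meet C9, C5, C3 and C6, then C1 again. The double bonds are C1-C9 and C3-C6, and C5 is the ring atom with four single bonds.

Now put the other side next to it: `c1ccc([C:1]2=[CH:6][C@@H:3]([SiH3:7])[CH:5]=[CH:9]2)cc1`. Go round the same ring. C1 still carries the phenyl group, but Si7 is now bonded to C3, and C3 is the ring atom with four single bonds. The double bonds in this drawing are C1-C6 and C5-C9. You can see that C3 and C5 are neighbours in the ring on both sides of the arrow.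

Compare the two drawings and you can write down what has to happen. Si7-C3 forms. Si7-C5 breaks. C5-C9 rises to a double bond, and C6-C1 rises to a double bond. C3-C6 drops to a single bond, and C1-C9 drops to a single bond. As drawn, from left to right, this step is a [1,5]-sigmatropic shift of a silyl group around a cyclopentadiene ring. The two sides of this step are mirror images of one molecule, which a drawing without stereo marks does not show: the step is degenerate.

Two conventions hold from here on. The level is B3LYP-D3(BJ)/def2-SVP in the gas phase and the energies are given in electronic energy, unless something else is named; a barrier is counted from the minimum at the reactant end of the path. The charges are IAO charges and the bond orders are of Wiberg's kind, in the IAO basis. The path runs in one stage.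

Keep your eye on Si7 and its two ring partners, C3 and C5. Where does the transition state lie? The transition state comes at 50% of the stretch of the path in which the bonds change. Look at Si7-C3 and Si7-C5 at that point: 50% of the way along the stretch of the path in which the bonds change the electronic energy at B3LYP-D3(BJ)/def2-SVP in the gas phase lies 14.3 kcal/mol above the minimum at the reactant end of the path; Si7-C3 measures 2.16 Å (bond order 0.43), Si7-C5 measures 2.16 Å (0.43). How far have the bond orders moved there? The two forming and breaking bonds have made 50% of their change in bond order at the transition state, on average: by that measure (under 40% early, over 60% late) it is central; where it lies on the way, in per cent of the stretch, is another measure.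

And how high is the climb? The calculation gives a barrier of 14.3 kcal/mol in electronic energy above the minimum at the reactant end of the path at B3LYP-D3(BJ)/def2-SVP in the gas phase. Beside it stands a second figure from the calculation, a barrier of 12.8 kcal/mol in electronic energy above the minimum at the reactant end of the path at ωB97M-V/def2-TZVP//B3LYP-D3(BJ)/def2-SVP in the gas phase.

Stay with Si7, and read Si7-C3 and Si7-C5 once more, on the other side of the transition state: 97% of the way along the stretch of the path in which the bonds change the electronic energy at B3LYP-D3(BJ)/def2-SVP in the gas phase lies 2.5 kcal/mol above the minimum at the reactant end of the path; Si7-C3 measures 1.94 Å (bond order 0.77), Si7-C5 measures 2.56 Å (0.07). From the point at 97% of that stretch the energy has 2.6 kcal/mol yet to fall to the minimum at the product end of the path. Then comes a reaction energy of -0.1 kcal/mol in electronic energy between the minima at the two ends of the path at B3LYP-D3(BJ)/def2-SVP in the gas phase.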